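`O=[S:8]1(=O)[CH2:5][CH:4]=[CH:9][C@H:2]1c1ccc(Br)cc1>>O=[S:8]=O.Brc1ccc(/[CH:2]=[CH:9]/[CH:4]=[CH2:5])cc1`

`O=[S:8]1(=O)[CH2:5][CH:4]=[CH:9][C@@H:2]1c1ncco1>>O=[S:8]=O.c1coc(/[CH:2]=[CH:9]/[CH:4]=[CH2:5])n1`

The two reactions shown share their class: either one, taken from left to right as drawn, is a cheletropic loss of sulfur dioxide from a 3-sulfolene to a diene.

The single change between the two structures is the group on C2: the 4-bromophenyl member carries a 4-bromophenyl ring there, the oxazol-2-yl member an oxazol-2-yl ring. In the 4-bromophenyl member the bromine atom stands on the ring carbon opposite the one bonded to C2; in the oxazol-2-yl member the carbon between the ring oxygen and the ring nitrogen is bonded to C2. On the left-hand side of each reaction stands one molecule, a five-membered ring of S8, C2, C9, C4 and C5, with two oxygen atoms on S8 and a double bond between C4 and C9. On the right-hand side stand two molecules: sulfur dioxide and an open-chain diene running from C2 through C9 and C4 to the methylene end C5. The bonds C5-S8 and C2-S8 break. C5-C4 rises to a double bond, C9-C2 rises to a double bond, and C4-C9 drops to a single bond. On the left-hand side the changed group sits on C2, an atom whose bonds change, next to S8 and C9. On the right-hand side it sits on C2 again, at the diene terminus opposite C5.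

Only the kind of energy changes; level and medium stay B3LYP-D3(BJ)/def2-SVP and the gas phase; neither kind of energy has structures of its own: structures and harmonic frequencies are those of B3LYP-D3(BJ)/def2-SVP; one definition serves both members: right-hand side less left-hand side, taken between the separate, relaxed molecules of the two sides; a difference of 1.0 kcal/mol or less is too close to call; above that, the lower reaction energy is the more negative or less positive one; in the free energies the temperature is 298.15 K and each molecule is an ideal gas at 1 atm; where one molecule becomes two, vibration is traded for the free motion of a further molecule, and the entropy so gained puts the reaction energy in free energy below the electronic one.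

Taken in electronic energy, the reaction energy is 3.4 kcal/mol in the 4-bromophenyl member's case and 0.4 kcal/mol in the oxazol-2-yl member's; the difference comes to 3.0 kcal/mol, and the lower value belongs to the oxazol-2-yl member.

In free energy the 4-bromophenyl member shows a reaction energy of -13.0 kcal/mol, the oxazol-2-yl member one of -15.8 kcal/mol: the oxazol-2-yl member is lower in reaction energy by 2.8 kcal/mol.

Run the oxazol-2-yl member's reaction forwards and the 4-bromophenyl member's backwards, on paper: the energy of that exchange is the oxazol-2-yl member's reaction energy less the 4-bromophenyl member's.

From electronic energy to free energy, -16.4 kcal/mol is the shift of the 4-bromophenyl member's reaction energy and -16.2 kcal/mol that of the oxazol-2-yl member's; the difference between the two changes by 0.2 kcal/mol, from -3.0 kcal/mol to -2.8 kcal/mol.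

Within the class (365 counted pairs from 285 reactions), the median shift of a reaction energy is 16.4 kcal/mol in size, the median change of a difference 0.4 kcal/mol; eight in ten differences change by 0.8 kcal/mol or less; for the 269 pairs that can be ranked in electronic energy, the ranking in free energy is the same in 248, reversed in none and too close to call in 21; this pair was itself counted.

If a further pair from the class is to be judged, the difference in electronic energy is kept as the estimate in free energy, with 0.8 kcal/mol either way covering eight cases out of ten; in 248 of the 269 ranked pairs the lower member stays the same; the 0.4 kcal/mol of a difference compares with 16.4 kcal/mol for a reaction energy on its own: at least double; the counts compare one setting with the other and give no verdict on the harmonic treatment.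

Carried over unchanged, this pair's difference would be off by 0.2 kcal/mol, within the 0.8 kcal/mol allowed; the ranking is the same both times: the oxazol-2-yl member lies lower in electronic energy and in free energy.

How often such an estimate holds was counted on some computed cases of the class; for further cases it may hold less often.

The electronic reaction energies are better taken from ωB97M-V/def2-TZVP, which on the same geometries gives +13.6 kcal/mol for the 4-bromophenyl member and +10.9 kcal/mol for the oxazol-2-yl member.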